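In `C[N:8]1[C:3](=O)[CH:4](C)[C:2]1=O>>C[CH:4]=[C:3]=O.C[N:8]=[C:2]=O` two ring bonds are given up: C4-C2 breaks and N8-C3 breaks. Which other reactions change the same bonds, and how high do their barriers lie? Before that question is taken up, the case itself deserves a careful reading of its structures.

The reactant `C[N:8]1[C:3](=O)[CH:4](C)[C:2]1=O` is a ring of four atoms, drawn as N8, C3, C4 and C2. Both C3 and C2 carry a doubly bonded oxygen, and both are attached to N8 on one side and to C4 on the other. N8 bears a methyl group, and so does C4. Cutting the ring at the two named bonds leaves two fragments. One keeps C4 and C3 joined, and in the product `C[CH:4]=[C:3]=O` C4-C3 rises to a double bond. The other keeps N8 and C2 joined, and in `C[N:8]=[C:2]=O` N8-C2 rises to a double bond. The reacting atoms are thus the ring atoms themselves, and at the transition state they form a ring of four atoms.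

With the bond changes settled, the comparison set can be defined.

The members of the class share this much: C4-C2 and N8-C3 break, and C4-C3 and N8-C2 change their bond order, from one reactant molecule, in the RGD1 data set, computed anew at B3LYP-D3(BJ)/def2-SVP. Nothing else is shared by rule. The numbers of the class are counted over the 40 reactions of this class from the RGD1 data set that we have computed anew, each with a path of our own that joins its two ends.

An energy needs its convention stated once: barriers are counted from the minimum at the reactant end of the path; unless something else is named they are given in electronic energy, in the gas phase, at ωB97M-V/def2-TZVP//B3LYP-D3(BJ)/def2-SVP. Over the set just described, the calculations yield a median barrier of the class of 51.0 kcal/mol in electronic energy above the minimum at the reactant end of the path. The upper end of the spread is marked by a 90th-percentile barrier of the class of 75.7 kcal/mol. The energy change across these paths is summarised by a median reaction energy of the class of 22.0 kcal/mol in electronic energy.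

What does such a set say about a single reaction that is held out of it? For the present case, the class card's estimate of 50.1 kcal/mol for the barrier in electronic energy above the minimum at the reactant end of the path at ωB97M-V/def2-TZVP//B3LYP-D3(BJ)/def2-SVP in the gas phase, made without this reaction, came out 5.8 kcal/mol too low. How reliable this way of estimating is across the set can be judged from a mean absolute error of 11.5 kcal/mol for the card's own estimate of the barrier in electronic energy (the median of the other members), each member left out in turn.

The estimate is a statistic and is to be kept apart from the treatment of this reaction itself. The path computed for the ring opening has a barrier of 55.9 kcal/mol in electronic energy above the minimum at the reactant end of the path at ωB97M-V/def2-TZVP//B3LYP-D3(BJ)/def2-SVP in the gas phase. The two fragments are reached with a reaction energy of 31.4 kcal/mol in electronic energy between the minima at the two ends of the path at ωB97M-V/def2-TZVP//B3LYP-D3(BJ)/def2-SVP in the gas phase.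

There remains the geometry of the saddle point. How long are the two breaking bonds there, in the set and in this case? For the carbon-carbon bond the set gives a median C4-C2 length of 1.87 Å at the transition states of the class and a 90th-percentile C4-C2 length of 2.57 Å. For the nitrogen-carbon bond it gives a 10th-percentile N8-C3 length of 1.61 Å. Applied to this reaction, the class card's estimate of 1.85 Å for C4-C2 at the transition state, made without this reaction, came out 0.68 Å too short. Likewise, the class card's estimate of 2.26 Å for N8-C3 at the transition state, made without this reaction, came out 0.58 Å too long. The optimised saddle point itself has C4-C2 at 2.53 Å and N8-C3 at 1.68 Å at the transition state. How far has the one bond come relative to the other? Here a convention is needed again: bond orders are Wiberg bond orders in the IAO basis, at B3LYP-D3(BJ)/def2-SVP. By that yardstick, C4-C2 is further along than N8-C3 at the transition state. As for the place of the saddle point along the path, the transition state is late.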